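Look at the two drawings before anything else. One molecule has a carbon-nitrogen double bond, the other a carbon-oxygen double bond, and each doubly bonded carbon carries a methyl group and an amino group. To fix the names, partner A is `[H]/[N:7]=[C:1](/C)N`, which bears C1 and N7, and partner B is `C[C:2](N)=[O:9]`, which bears C2 and O9. The whole step reads `[H]/[N:7]=[C:1](/C)N.C[C:2](N)=[O:9]>>C[C@:2]1(N)[O:9][NH:7][C@@:1]1(C)N`.

Which bonds have to change? C2-C1 forms and O9-N7 forms, so a four-membered ring closes. C1-N7 drops to a single bond, and C2-O9 drops to a single bond.

What would you expect from the structures alone? The forecaster reasoned that carbon is joined to carbon and heteroatom to heteroatom here, so that the usual polar help of a heteroatom attacking a carbon would be missing. It reasoned that the amino groups would make this mismatch worse. The forecaster argued that a four-centre closure of two pi bonds should have a poor orbital match, and that the product ring with its weak nitrogen-oxygen bond would give back little driving force. The barrier was therefore expected to be very high. For the geometry, the forecaster pictured an uneven closure. It thought that the carbon-carbon bond would be the further developed of the two, since the carbons should have the more polarizable orbitals. The lone pairs on nitrogen and oxygen were expected to repel each other, so that their bond would stay longer.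

Now to the saddle point, where the reacting atoms form a ring of four. The optimised structure has C2-C1 at 1.85 Å and O9-N7 at 2.01 Å at the transition state. The forecast of 1.95 Å for C2-C1 was 0.10 Å too long, which counts as a hit. For the heteroatom contact, the forecast of 2.05 Å for O9-N7 was 0.04 Å too long, which counts as a hit.

How far has each new bond come? A word on definitions: charges are IAO charges and bond orders are Wiberg bond orders in the IAO basis, at B3LYP-D3(BJ)/def2-SVP. In these terms, the bond order of C2-C1 at the transition state, 0.51, and that of O9-N7, 0.48, are about the same. The blind forecast that C2-C1 would be further along than O9-N7 at the transition state stays open: the calculation does not settle it. As for its place on the path, the saddle point is central.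

How high is the climb? The convention is this: the level is ωB97M-V/def2-TZVP//B3LYP-D3(BJ)/def2-SVP in the gas phase and the energies are given in electronic energy, unless something else is named; a barrier is counted from the separated molecules. The calculation finds a barrier of 99.1 kcal/mol in electronic energy above the separated molecules at ωB97M-V/def2-TZVP//B3LYP-D3(BJ)/def2-SVP in the gas phase. What does bending the partners cost? Here the 27.3 kcal/mol of electronic energy to distort partner A, the 36.2 kcal/mol of electronic energy to distort partner B and the electronic interaction energy of 31.1 kcal/mol between them add up to the barrier of 94.6 kcal/mol in electronic energy above the separated molecules at B3LYP-D3(BJ)/def2-SVP in the gas phase. On the height of the barrier, the blind forecast of 58.0 kcal/mol for the barrier in electronic energy above the separated molecules at ωB97M-V/def2-TZVP//B3LYP-D3(BJ)/def2-SVP in the gas phase was 41.1 kcal/mol too low.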